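Read as drawn, the reaction `C/[C:1]([N:4]=[N+:5]=[N-:9])=[N:8]\c1cccnc1>>C[c:1]1[n:4][n:5][n:9][n:8]1-c1cccnc1` carries a methyl group and an azide group on C1, and C1 is joined to N8 by a double bond. N8 bears a pyridine ring, attached through a ring carbon that is separated from the pyridine nitrogen by one further ring carbon. The azide group is attached to C1 through N4 and runs on through N5 to N9; N5 is drawn with a formal positive charge and N9, at the end of the group, with a formal negative charge. Those two formal charges cancel, and the reactant is neutral overall. As drawn, from left to right, this step is an azide-tetrazole ring closure.

The product is drawn with a five-membered ring holding one carbon and four nitrogens, and a separate six-membered pyridine ring is attached to it. It shows no formal charges. Every atom of the reactant reappears in the product, so the two structures are isomers. In the reactant, N8, C1, N4, N5 and N9 make an open chain, with N8 and N9 at its two ends. The one new bond is N8-N9, which closes the ring; it joins the nitrogen bearing the pyridine ring to the terminal nitrogen of the azide group. No bond is drawn as breaking. N9 has a single neighbour, N5, in the reactant and two neighbours, N5 and N8, in the product; N8 goes from two neighbours, C1 and the pyridine carbon, to three. C1 keeps its three neighbours, the methyl carbon, N4 and N8. Written with localised bonds, the ring of the product has a double bond at C1-N4 and single bonds at N8-C1 and N4-N5: C1-N4 rises to a double bond, and N8-C1 and N4-N5 each drop to a single bond. N5-N9 is double in the azide group as drawn and is a ring bond in the product. The bonds within the pyridine ring and the methyl group stay as drawn. The methyl group stays on C1 and the pyridine ring stays on N8, and in the product these two groups stand on adjacent ring atoms.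

Counted from the minimum at the reactant end of the path, the energies are electronic, at B3LYP-D3(BJ)/def2-SVP in the gas phase; how far a bond has come is measured by the share made of its change in Wiberg bond order from end to end of the path. 14.5 kcal/mol is the barrier, -10.5 kcal/mol the reaction energy. At the saddle point N8-N9 measures 2.15 Å (bond order 0.33). The forming bond has come 25% of its way at the saddle point; the 382 steps of its class computed alike show a median of 36%, eight of ten between 23% and 39%: this step lies inside that span. Halved at the median of their reaction energies, +0.9 kcal/mol, these steps show a median of 25% at the saddle points of the half with the lower reaction energies and of 38% in the other half: in this class the bonds have come less far at the saddle points of the steps with the lower reaction energies; this step is of the half with the lower reaction energies. Three classes computed alike, in the order of their median reaction energies, each with that median and with the median of how far the bonds have come at its saddle points: a retro-Diels-Alder loss of dinitrogen from a 3,6-dihydropyridazine to a diene, 274 steps: -31.5 kcal/mol, 38%; a loss of carbon dioxide from a beta-lactone ([2+2] cycloreversion to an alkene), 142 steps: -14.7 kcal/mol, 59%; this step's class, 382 steps: +0.9 kcal/mol, 36%. In this step's class the bonds have come within 13 points of the class's median in eight of ten or more of the steps: so much to allow for on a next step of the class; less far the lower that next step's reaction energy. At the more reliable ωB97M-V/def2-TZVP the median reaction energy for this step's class would be about -5 kcal/mol in place of +0.9 kcal/mol, so over half of the steps counted for it are downhill, not uphill.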